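The question is this: for the step `CC(=O)[N-:1]/[N+:5](C)=[N:6]/C.C[C:4]#[C:9]CC#N>>CC(=O)[N:1]1[N:5](C)[N:6](C)[C:4](C)=[C:9]1CC#N`, how high is the barrier, how long are the two forming bonds at the transition state, and how far along the path does that transition state stand?

The forecaster thought that the two ends of the three-nitrogen chain would be unequal. As drawn, from left to right, this step is a 1,3-dipolar cycloaddition of an azimine to an alkyne. Partner A is `C/[N:6]=[N+:5](\C)[N-:1]C(C)=O`, which bears N1, N5 and N6, and partner B is `C[C:4]#[C:9]CC#N`, which bears C4 and C9. In partner A, N1 carries the acetyl group and the formal negative charge, N5 carries a methyl group and the formal positive charge, and N6 carries a methyl group. In partner B, C4 carries a methyl group and C9 carries a cyanomethyl group. N6-C4 and N1-C9 form, and N6-N5 drops to a single bond. The triple bond C4-C9 is drawn as a double bond in the product, `CC(=O)[N:1]1[C:9](CC#N)=[C:4](C)[N:6](C)[N:5]1C`. The ring of that product holds five atoms: N1, N5, N6, C4 and C9.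

The forecaster reasoned that the anionic N1 would be the stronger nucleophile and that the neutral N6 would be the weaker one. It reasoned that the acetyl carbonyl would temper the lone pair of N1 but would not remove its nucleophilicity. The forecaster expected the cyanomethyl group to make C9 the slightly more electrophilic alkyne carbon, which is probably mistaken, as that group should draw π density toward C9 and leave C4 the more electrophilic one. The methyl group on C4 was expected to push density toward C9 as well. The forecaster expected N1 to reach toward C9 ahead of N6 reaching toward C4, so N1-C9 should be the shorter forming bond at the transition state. The forecaster guessed one length for each forming bond from that pairing. The forecaster judged the alkyne to be internal and only weakly activated, which should push the barrier up. It reasoned that azimines would be fairly reactive dipoles and that this should offset the alkyne. The transition state was expected to sit roughly midway between reactant and product.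

Now to the geometry. The calculation locates a transition state with a single imaginary frequency of 368i cm-1. Of the stretching of the two forming bonds in the imaginary mode, N6-C4 makes up 49%. The optimised structure has N6-C4 measuring 2.19 Å at the transition state. The forecast of 2.35 Å for N6-C4 was 0.16 Å too long. The second forming bond appears with N1-C9 measuring 2.14 Å. The forecast of 2.20 Å for N1-C9 was 0.06 Å too long, which counts as a hit. The closed ring has N6-C4 measuring 1.41 Å at the product end of the path and N1-C9 measuring 1.44 Å.

How far along is this transition state? Bond orders are Wiberg bond orders in the IAO basis and charges are IAO charges, at B3LYP-D3(BJ)/def2-SVP. The two new bonds carry a bond order of 0.32 for N6-C4 at the transition state and a bond order of 0.30 for N1-C9. The bonds of the partners stand at a bond order of 1.33 for N6-N5, a bond order of 2.42 for C4-C9 and a bond order of 1.24 for N5-N1. N6-C4 has made 29% of its change in bond order, and N1-C9 has made 31% of its change in bond order. The two forming bonds have made 30% of their change in bond order on average. The blind forecast that the transition state would be central does not hold: the transition state is early. N1-C9 and N6-C4 are about equally far along at the transition state, and along the path the bonds change in one stage.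

The charges on the reacting atoms come next. For N1 the path shows a charge of -0.32 e on N1 at the reactant end of the path and a charge of -0.25 e on N1 at the transition state. For N6 it shows a charge of -0.28 e on N6 at the reactant end of the path and a charge of -0.22 e on N6 at the transition state. For C4 it shows a charge of -0.04 e on C4 at the reactant end of the path and a charge of -0.03 e on C4 at the transition state. For C9 it shows a charge of -0.06 e on C9 at the reactant end of the path and a charge of -0.03 e on C9 at the transition state.

What remains is the energy. What follows is electronic energy at ωB97M-V/def2-TZVP on geometries from B3LYP-D3(BJ)/def2-SVP in the gas phase wherever nothing else is named, with each barrier counted from the complex of the two partners. The electronic distortion energy of partner A at B3LYP-D3(BJ)/def2-SVP in the gas phase, 12.9 kcal/mol, and that of partner B, 12.2 kcal/mol, are about the same. The 12.9 kcal/mol of electronic energy to distort partner A, the 12.2 kcal/mol of electronic energy to distort partner B and the electronic interaction energy of -22.6 kcal/mol between them add up to the barrier of 2.5 kcal/mol in electronic energy above the separated molecules at B3LYP-D3(BJ)/def2-SVP in the gas phase. Across the whole step the calculation arrives at a -50.9 kcal/mol reaction energy in electronic energy between the minima at the two ends of the path at ωB97M-V/def2-TZVP//B3LYP-D3(BJ)/def2-SVP in the gas phase. The climb asked about comes out as a 19.6 kcal/mol barrier in electronic energy above the complex of the two partners at ωB97M-V/def2-TZVP//B3LYP-D3(BJ)/def2-SVP in the gas phase. The blind forecast of 17.0 kcal/mol for the barrier in electronic energy above the complex of the two partners at ωB97M-V/def2-TZVP//B3LYP-D3(BJ)/def2-SVP in the gas phase was 2.6 kcal/mol too low.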